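Which bonds have to be made and broken in `C[c:9]1[c:2](O)o[c:6](=O)[nH:8]1>>[H]/[N:8]=[C:9](\C)[C:2]1(O)O[C:6]1=O`? C6-C2 forms and N8-C6 breaks. In the same step N8-C9 rises to a double bond and C2-C9 drops to a single bond. The reactant's five-membered ring, made of C2, C6, C9, N8 and one oxygen, opens, and C2, C6 and that oxygen remain as a three-membered ring in the product. The hydroxyl group stays on C2, the methyl group stays on C9, and N8 keeps its hydrogen.

A barrier is always a barrier at some level. Where, then, do the structures come from? The saddle point and the minima on both sides were optimised at B3LYP-D3(BJ)/def2-SVP, and at that saddle point the reacting atoms C2, C6, C9 and N8 form a ring of four atoms. Every other level below is a single point on those geometries.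

Two things remain open. How high is the saddle point at the level that located it? And how far does that number differ at the other levels?

Barriers are counted from the minimum at the reactant end of the path; unless something else is named they are given in electronic energy, in the gas phase, at B3LYP-D3(BJ)/def2-SVP. For this step the calculation finds a barrier in electronic energy above the minimum at the reactant end of the path at B3LYP-D3(BJ)/def2-SVP in the gas phase that comes to 83.4 kcal/mol. What separates the two ends of the path? The step carries a 42.7 kcal/mol reaction energy in electronic energy between the minima at the two ends of the path at B3LYP-D3(BJ)/def2-SVP in the gas phase.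

Can one level be trusted to speak for the others? A sceptic asks a second one. The next single point brings a barrier in electronic energy above the minimum at the reactant end of the path at M06-2X/def2-TZVP//B3LYP-D3(BJ)/def2-SVP in the gas phase that comes to 84.1 kcal/mol. For the two ends of the path, the same single point yields a 41.1 kcal/mol reaction energy in electronic energy between the minima at the two ends of the path at M06-2X/def2-TZVP//B3LYP-D3(BJ)/def2-SVP in the gas phase. How large is the shift against the geometry's own level? Going from B3LYP-D3(BJ)/def2-SVP to M06-2X/def2-TZVP//B3LYP-D3(BJ)/def2-SVP, in electronic energy in the gas phase, moves the barrier, counted from the minimum at the reactant end of the path, by 0.7 kcal/mol, which counts as about the same.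

One more level remains to be questioned in the same way. The remaining single point delivers a barrier in electronic energy above the minimum at the reactant end of the path at ωB97M-V/def2-TZVP//B3LYP-D3(BJ)/def2-SVP in the gas phase that comes to 81.6 kcal/mol. Its figure for the two ends of the path is a 38.7 kcal/mol reaction energy in electronic energy between the minima at the two ends of the path at ωB97M-V/def2-TZVP//B3LYP-D3(BJ)/def2-SVP in the gas phase. What is the shift this time? Going from B3LYP-D3(BJ)/def2-SVP to ωB97M-V/def2-TZVP//B3LYP-D3(BJ)/def2-SVP, in electronic energy in the gas phase, lowers the barrier, counted from the minimum at the reactant end of the path, by 1.7 kcal/mol.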